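The ring in which the bonds change has five atoms, and the drawn step shows which ones: `[CH2:9]=[N+:3]=[N-:4].CN(Cc1ccccc1)[C:2]#[N:6]>>CN(Cc1ccccc1)[C:2]1=[N:6][N:4]=[N:3][CH2:9]1`. The step drawn here, read from left to right, is a 1,3-dipolar cycloaddition of a diazo compound to a nitrile. Take the labels one at a time. C9 is the carbon end of `[CH2:9]=[N+:3]=[N-:4]`, N3 is the middle nitrogen and N4 is the far nitrogen. In `CN([C:2]#[N:6])Cc1ccccc1`, C2 is the nitrile carbon and N6 is the nitrile nitrogen. C2 also carries the nitrogen with the methyl and benzyl groups, and that nitrogen stays outside the ring. Two bonds form: C9-C2 and N4-N6. In the drawing, C9-N3 drops to a single bond, and C2-N6 goes from a triple bond to a double bond. N3-N4 is drawn double on both sides. The product `CN(Cc1ccccc1)[C:2]1=[N:6][N:4]=[N:3][CH2:9]1` has a ring of five atoms, running C2, N6, N4, N3, C9.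

Between these two ends lies one saddle point. How high is it? Is "the barrier" of this step one number, or does it depend on the method used for the energy? Does a solvent model move it? And where does the path end?

Any number needs its ground rules, and here they are: the level is ωB97M-V/def2-TZVP//B3LYP-D3(BJ)/def2-SVP in the gas phase and the energies are given in electronic energy, unless something else is named; a barrier is counted from the separated molecules. The two molecules face a barrier in electronic energy above the separated molecules at ωB97M-V/def2-TZVP//B3LYP-D3(BJ)/def2-SVP in the gas phase that comes to 20.6 kcal/mol.

Now for the same saddle point under other methods: keeping the structures of the saddle point and of the minima on both sides as B3LYP-D3(BJ)/def2-SVP gave them, the barrier in electronic energy above the separated molecules in the gas phase is 17.3 kcal/mol at B3LYP-D3(BJ)/def2-SVP, 16.6 kcal/mol at PBE0-D3(BJ)/def2-SVP, 21.2 kcal/mol at ωB97X-D/6-311+G(d,p) and 20.6 kcal/mol at ωB97M-V/def2-TZVP. A useful reference is the method that built the structures. In electronic energy in the gas phase, the change from B3LYP-D3(BJ)/def2-SVP to PBE0-D3(BJ)/def2-SVP//B3LYP-D3(BJ)/def2-SVP moves the barrier, counted from the separated molecules, by 0.7 kcal/mol, which counts as about the same. A second swap of method goes against that same reference: in electronic energy in the gas phase, the change from B3LYP-D3(BJ)/def2-SVP to ωB97X-D/6-311+G(d,p)//B3LYP-D3(BJ)/def2-SVP raises the barrier, counted from the separated molecules, by 3.9 kcal/mol.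

Solvent comes last, with two models for each of two solvents. Going from the gas phase to a conductor-like polarizable continuum model of acetonitrile at B3LYP-D3(BJ)/def2-SVP, in electronic energy, moves the barrier, counted from the separated molecules, by 0.1 kcal/mol, which counts as about the same, and going from the gas phase to the SMD (solvation model based on density) continuum model of acetonitrile at B3LYP-D3(BJ)/def2-SVP, in electronic energy, moves the barrier, counted from the separated molecules, by 0.3 kcal/mol, which counts as about the same. The second solvent gets the same treatment: going from the gas phase to a conductor-like polarizable continuum model of toluene at B3LYP-D3(BJ)/def2-SVP, in electronic energy, moves the barrier, counted from the separated molecules, by 0.2 kcal/mol, which counts as about the same, and going from the gas phase to the SMD (solvation model based on density) continuum model of toluene at B3LYP-D3(BJ)/def2-SVP, in electronic energy, moves the barrier, counted from the separated molecules, by 0.6 kcal/mol, which counts as about the same.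

That leaves the end of the path. The step shows a reaction energy in electronic energy between the minima at the two ends of the path at B3LYP-D3(BJ)/def2-SVP in the gas phase that comes to -18.3 kcal/mol. The path ends with a reaction energy in electronic energy between the minima at the two ends of the path at ωB97M-V/def2-TZVP//B3LYP-D3(BJ)/def2-SVP in the gas phase that comes to -22.8 kcal/mol.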